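Read from the drawn structures, the furan `CS[c:7]1[cH:2][cH:3][cH:9]o1` carries a methylsulfanyl group on C7, one of the two ring carbons next to the ring oxygen; the other, C9, bears only hydrogen, as do C3 and C2 between them. The partner `[O:5]=[CH:6]C1CC1` is an aldehyde in which the carbonyl carbon C6 holds a cyclopropyl ring and one hydrogen, and O5 is the carbonyl oxygen. In the whole reaction, `CS[c:7]1o[cH:9][cH:3][cH:2]1.C1CC1[CH:6]=[O:5]>>CS[C@:7]12O[C@H:9]([CH:3]=[CH:2]1)[C@H:6](C1CC1)[O:5]2`, two new bonds are drawn. C9-C6 forms between the unsubstituted furan carbon and the carbonyl carbon, and C7-O5 forms between the sulfur-bearing carbon and the carbonyl oxygen. Within the furan, C9-C3 drops to a single bond and C2-C7 drops to a single bond, while C3-C2 rises to a double bond. In the aldehyde, C6-O5 drops to a single bond. The product `CS[C@@:7]12[CH:2]=[CH:3][C@@H:9](O1)[C@H:6](C1CC1)[O:5]2` is bicyclic, with the former furan oxygen as a bridge, and C7 ends up attached to two oxygen atoms and to sulfur.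

At the saddle point the reacting atoms C7, C2, C3, C9, C6 and O5 form a ring of six atoms, and the approach located is the endo one. The saddle point and the minima on both sides were optimised at B3LYP-D3(BJ)/def2-SVP; each other level enters as a single point on those geometries. What is open for a reader of such a case is this: how high is the barrier at the level of the geometry, what does each of the other levels give for it, and where does the product lie against the separated reactants? For what follows, the level is B3LYP-D3(BJ)/def2-SVP in the gas phase and the energies are given in electronic energy, unless something else is named; a barrier is counted from the separated molecules.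

As for the height of the step, with the saddle point and the minima on both sides kept as optimised at B3LYP-D3(BJ)/def2-SVP, the barrier in electronic energy above the separated molecules in the gas phase comes to 22.4 kcal/mol at B3LYP-D3(BJ)/def2-SVP, 24.7 kcal/mol at M06-2X/6-311+G(d,p) and 18.5 kcal/mol at PBE0-D3(BJ)/def2-SVP.

The reaction energies are a separate matter. The geometry's own level yields a reaction energy of 8.5 kcal/mol in electronic energy between the separate, relaxed molecules of the two sides at B3LYP-D3(BJ)/def2-SVP in the gas phase. The next single point returns a reaction energy of 4.8 kcal/mol in electronic energy between the separate, relaxed molecules of the two sides at M06-2X/6-311+G(d,p)//B3LYP-D3(BJ)/def2-SVP in the gas phase. The remaining one has a reaction energy of 0.8 kcal/mol in electronic energy between the separate, relaxed molecules of the two sides at PBE0-D3(BJ)/def2-SVP//B3LYP-D3(BJ)/def2-SVP in the gas phase.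

The shifts of the barrier against the geometry's own level come in the same order. For this saddle point, going from B3LYP-D3(BJ)/def2-SVP to M06-2X/6-311+G(d,p)//B3LYP-D3(BJ)/def2-SVP, in electronic energy in the gas phase, raises the barrier, counted from the separated molecules, by 2.3 kcal/mol. Likewise, going from B3LYP-D3(BJ)/def2-SVP to PBE0-D3(BJ)/def2-SVP//B3LYP-D3(BJ)/def2-SVP, in electronic energy in the gas phase, lowers the barrier, counted from the separated molecules, by 3.8 kcal/mol.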